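Which bonds does the step `c1cc[c:9]([O:7]/[CH:4]=[N:2]/c2ccco2)cc1>>c1cc[c:9]([N:2](c2ccco2)[CH:4]=[O:7])cc1` make and break, and what sits at its reacting atoms?

The reactant `[CH:4](=[N:2]\c1ccco1)/[O:7][c:9]1ccccc1` is a formimidate: a phenyl ring is bonded through its ring carbon C9 to O7, and O7 is bonded to C4, a carbon with one hydrogen and a double bond to N2. N2 carries a furan ring, bonded through the ring carbon next to the furan oxygen. The product `[O:7]=[CH:4][N:2]([c:9]1ccccc1)c1ccco1` is a formamide, in which C4 bears one hydrogen, a double bond to O7 and a single bond to N2. The step drawn here, read from left to right, is a Chapman rearrangement.

On the product side, C9-N2 is new and C9-O7 is gone. O7-C4 rises to a double bond, and C4-N2 drops to a single bond. N2 has two neighbours in the reactant, C4 and the furan carbon, and three in the product, where C9 joins them. O7 has two neighbours in the reactant, C4 and C9, and one in the product, C4. C9 is a member of a six-membered carbon ring, flanked by two ring carbons, and the ring on N2 has five atoms, one of them oxygen.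

Electronic energies in the gas phase are used throughout; each reaction energy is taken between the reactant and the product, each at its lowest located minimum; the geometries come from B3LYP-D3(BJ)/def2-SVP and stay the same at both levels. The reaction energy of this step is -11.7 kcal/mol at B3LYP/def2-SVP, -14.2 kcal/mol at B3LYP-D3(BJ)/def2-SVP; that is a shift of -2.5 kcal/mol. Within the class, over 151 counted steps, the same change of level shifts the reaction energy by -2.4 kcal/mol in the median, by -3.4 kcal/mol to -1.7 kcal/mol in eight of ten; this step, one of those counted, lies inside that span. For a further step in this class, its reaction energy at B3LYP/def2-SVP less 2.4 kcal/mol stands for the one at B3LYP-D3(BJ)/def2-SVP, usually to within 1.0 kcal/mol, as far as that span reaches from the median; that margin is on the change of level alone. Applied to this step, the rule turns -11.7 kcal/mol into -14.1 kcal/mol (less 2.4 kcal/mol); the calculation at B3LYP-D3(BJ)/def2-SVP has -14.2 kcal/mol; 0.1 kcal/mol apart, inside the margin.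

How often such an estimate holds was counted on some computed cases of the class; for further cases it may hold less often.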